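The bonds of this step change in a ring of six reacting atoms at the saddle point, which is endo; the reaction as drawn is `O=[S@:6]1[CH2:4][C:5](Br)=[CH:8][CH2:1][O:9]1>>O=[S:6]=[O:9].Br[C:5](=[CH2:4])[CH:8]=[CH2:1]`. The step drawn here, read from left to right, is a retro-hetero-Diels-Alder loss of sulfur dioxide from a sultine to a diene. In the reactant `O=[S@:6]1[CH2:4][C:5](Br)=[CH:8][CH2:1][O:9]1`, the sulfur S6 is a stereocentre as drawn and carries a doubly bonded oxygen outside the ring. S6 is also bonded to O9 and to the methylene carbon C4, and O9 is bonded to the methylene carbon C1. C5 bears the bromine and is doubly bonded to C8, which bears one hydrogen. Two bonds break: C4-S6 and C1-O9. C5-C8 drops to a single bond, while C4-C5, C8-C1 and O9-S6 each rise to a double bond. New are sulfur dioxide `O=[S:6]=[O:9]`, with S6 now bearing two doubly bonded oxygens, and the diene `[CH2:1]=[CH:8][C:5](=[CH2:4])Br`, whose terminal methylene carbons are C4 and C1. Measured from the reactant at its lowest located minimum, the two barriers share one level, B3LYP-D3(BJ)/def2-SVP in the gas phase, which also gave geometries and harmonic frequencies; in this class one molecule passes through the saddle point. The energy that vibrations keep at absolute zero, the zero-point energy, differs between starting point and saddle point: that difference is added to the electronic barrier. The electronic barrier of this step, 21.8 kcal/mol, becomes 19.9 kcal/mol with zero-point energy: the correction amounts to -1.9 kcal/mol. The class is counted over 324 steps: their median correction is -1.7 kcal/mol, and four in five of them fall between -1.9 kcal/mol and -1.5 kcal/mol; the step told here lies at the lower end of that range. To estimate a further step of this class, take 1.7 kcal/mol off its electronic barrier and expect to be within 0.2 kcal/mol, as for at least four in five counted steps. For this step the median correction gives 20.1 kcal/mol, the computed barrier 19.9 kcal/mol: a gap of 0.2 kcal/mol, inside the margin.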